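`O=[c:1]1[o:3][c:6](-c2ccccc2Cl)[n:8][s:7]1>>O=[C:1]=[O:3].Clc1ccccc1[C:6]#[N+:8][S-:7]`

`COc1ccc(-[c:6]2[n:8][s:7][c:1](=O)[o:3]2)cc1>>COc1ccc([C:6]#[N+:8][S-:7])cc1.O=[C:1]=[O:3]`

The two reactions shown share their class: either one, taken from left to right as drawn, is a loss of carbon dioxide from a 1,3,4-oxathiazol-2-one to a nitrile sulfide.

One group is all that separates the two drawings: C6 carries a 2-chlorophenyl ring in the 2-chlorophenyl member and a 4-methoxyphenyl ring in the 4-methoxyphenyl member. Each left-hand side is one molecule built on a five-membered ring. In ring order its atoms are C1, O3, C6, N8 and S7, and C1 also carries a carbonyl oxygen. Each right-hand side is two molecules: carbon dioxide, made up of C1, O3 and that carbonyl oxygen, and a nitrile sulfide, an open chain running from the aryl ring through C6 and N8 to S7. In both members, C6-O3 and S7-C1 are gone, which opens the ring and splits it into those two molecules. The right-hand side has no bond between atoms that were unconnected on the left. C6-N8, a ring bond on the left, is a triple bond on the right, and C1-O3, a single bond in the ring, is a double bond in carbon dioxide. N8 now has a formal plus charge and S7 a formal minus charge. On both sides of both reactions the aryl ring sits directly on C6, an atom whose bonds change. In the 2-chlorophenyl member, the chlorine stands on the aryl carbon next to the one bonded to C6. In the 4-methoxyphenyl member, the methoxy group stands on the aryl carbon straight across the ring from that one.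

Lower means further towards the negative; at 1.0 kcal/mol or less apart, two reaction energies are too close to call; the same structures, those optimised at B3LYP-D3(BJ)/def2-SVP, are used at both levels; for both members the reaction energy is taken between the separate, relaxed molecules of the two sides, right-hand side less left-hand side; the reaction energies compared are electronic ones, for the gas phase.

Taken at M06-2X/def2-TZVP, the reaction energy is 13.3 kcal/mol in the 2-chlorophenyl member's case and 17.3 kcal/mol in the 4-methoxyphenyl member's: the 2-chlorophenyl member is lower in reaction energy by 4.0 kcal/mol.

The 2-chlorophenyl member has a reaction energy of 17.9 kcal/mol at ωB97M-V/def2-TZVP, the 4-methoxyphenyl member one of 21.8 kcal/mol: the 2-chlorophenyl member is lower in reaction energy by 3.9 kcal/mol.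

On paper, the 4-methoxyphenyl member's reaction forwards and the 2-chlorophenyl member's backwards add up to an exchange, whose energy is the 4-methoxyphenyl member's reaction energy less the 2-chlorophenyl member's.

Between M06-2X/def2-TZVP and ωB97M-V/def2-TZVP the shifts in reaction energy are +4.6 kcal/mol for the 2-chlorophenyl member, +4.5 kcal/mol for the 4-methoxyphenyl member; the difference reads +4.0 kcal/mol at M06-2X/def2-TZVP and +3.9 kcal/mol at ωB97M-V/def2-TZVP and so changes by 0.1 kcal/mol.

In this class, where 189 pairs of 157 reactions are counted, the median shift of a reaction energy is 4.6 kcal/mol in size, the median change of a difference 0.1 kcal/mol; eight in ten differences change by 0.2 kcal/mol or less; a lower member can be named at M06-2X/def2-TZVP in 49 pairs: at ωB97M-V/def2-TZVP the same member is lower in 48, the other in none, and the call is too close in 1; the pairs counted for the class include this pair.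

Given a further pair from this class, the difference at M06-2X/def2-TZVP is kept as the estimate at ωB97M-V/def2-TZVP, with 0.2 kcal/mol either way covering eight cases out of ten; the ranking is kept in 48 of 49 ranked pairs; one reaction energy alone shifts by 4.6 kcal/mol in the median, at least double the 0.1 kcal/mol of a difference; the 0.2 kcal/mol reflects how the differences scatter, not how accurate either level is.

Held against that rule, this pair's difference changes by 0.1 kcal/mol, within the rule's 0.2 kcal/mol; the ranking is the same both times: the 2-chlorophenyl member lies lower at M06-2X/def2-TZVP and at ωB97M-V/def2-TZVP.

How often such an estimate holds was counted on some computed cases of the class; for further cases it may hold less often.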